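The question is how high the barrier of the step `C[C:4](=[CH2:9])[CH2:1][S@@:6](C)=[N:2]C(=O)c1ccc(Cl)cc1>>C[C:4]([CH2:9][N:2](C(=O)c1ccc(Cl)cc1)[S:6]C)=[CH2:1]` stands, how long C9-N2 and C1-S6 are at the transition state, and what kind of transition state this is.

The forecaster pictured a single cyclic transition state that would take in C1, C4, C9, N2 and S6. It reasoned that the sulfur-nitrogen linkage would carry the electron pair that would end up in the new carbon-nitrogen bond. The step drawn here, read from left to right, is a [2,3] rearrangement of an allyl sulfilimine to an N-allyl sulfenamide.

Read from the drawing, S6 carries a methyl group and the allylic carbon C1 and is doubly bonded to N2. N2 bears an aroyl group with a chlorine on its ring. C1 is joined to C4, which carries a second methyl group and the double bond to the methylene end C9. In the product N2 holds the aroyl group, S6 and C9, S6 keeps its methyl group, and a methylene end now stands at C1. From left to right C1-S6 breaks and C9-N2 forms. C4-C1 rises to a double bond, and C9-C4 and S6-N2 drop to single bonds.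

The forecaster argued that the aroyl group would weaken the sulfur-nitrogen bond and, mistakenly, that it would make N2 a good internal nucleophile toward C9, when in fact an aroyl group withdraws electrons and makes N2 less nucleophilic. It thought the methyl group on C4 would support the partial positive character expected on the allyl fragment. It assumed that the methyl group on S6 would pose no obstacle. The forecaster judged that trading a weak sulfur-nitrogen double bond and a carbon-sulfur single bond for a strong carbon-nitrogen bond would supply a strong driving force. From these features the forecaster inferred what height the barrier should have. It expected C1-S6 to be stretched well beyond its normal length, and it expected C9-N2 to be still long. The forecaster judged bond breaking and bond making to be comparably advanced, so it concluded that the transition state would be central.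

For the energies, the level is ωB97M-V/def2-TZVP//B3LYP-D3(BJ)/def2-SVP in the gas phase, the energies are given in electronic energy and a barrier is counted from the minimum at the reactant end of the path, unless something else is named. The calculation gives a barrier that comes to 28.6 kcal/mol above the minimum at the reactant end of the path, in electronic energy at ωB97M-V/def2-TZVP//B3LYP-D3(BJ)/def2-SVP in the gas phase. The blind forecast of 22.0 kcal/mol for the barrier in electronic energy above the minimum at the reactant end of the path at ωB97M-V/def2-TZVP//B3LYP-D3(BJ)/def2-SVP in the gas phase proved 6.6 kcal/mol too low. The whole step comes out at a reaction energy of -12.2 kcal/mol between the minima at the two ends of the path, in electronic energy at ωB97M-V/def2-TZVP//B3LYP-D3(BJ)/def2-SVP in the gas phase.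

Turning to the geometry, the bond to sulfur starts from a C1-S6 distance of 1.88 Å at the reactant end of the path and reaches a C1-S6 distance of 2.48 Å at the transition state. The forecast of 2.40 Å for C1-S6 proved 0.08 Å too short, which counts as a hit. For the bond to nitrogen, the optimised structure has a C9-N2 distance of 2.35 Å. The forecast of 2.15 Å for C9-N2 proved 0.20 Å too short. Next comes a C9-N2 distance of 1.47 Å at the product end of the path.

What remains is the character of the transition state, and for that charges are IAO charges and bond orders are Wiberg bond orders in the IAO basis, at B3LYP-D3(BJ)/def2-SVP. The two bonds that change as drawn show a C1-S6 bond order of 0.37 at the transition state and a C9-N2 bond order of 0.24. Within the allyl unit the structure has a C4-C1 bond order of 1.41 and a C9-C4 bond order of 1.51. On S6 the calculation places a charge of 0.85 e on S6 at the reactant end of the path beside a charge of 0.55 e on S6 at the transition state. On N2 there stands a charge of -0.68 e on N2 at the reactant end of the path beside a charge of -0.56 e on N2 at the transition state. In terms of progress, C1-S6 has covered 57% of the way to its product bond order, and C9-N2 has covered 25% of the way to its product bond order. C1-S6 is further along than C9-N2 at the transition state. Bond breaking and bond making are thus less evenly advanced than the forecaster had judged. The two forming and breaking bonds have made 41% of their change in bond order on average at the transition state, and the structure has a synchronicity of 0.61 at the transition state. The path has a single stage. As to the look of the transition state, the blind forecast that the transition state would be central holds: this is a central transition state.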